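In `C=[C:1]=[N:3]/[C:9](C)=[CH:6]/N>>C=[C:1]1[N:3]=[C:9](C)[CH:6]1N`, one bond has to be made, C6-C1, and none is broken outright, while C9-C6, C9-N3 and N3-C1 have to change their order. The bonds that change in this step: a carbon-carbon bond forms, a carbon-nitrogen single bond becomes a double bond, a carbon-carbon double bond becomes a single bond and a carbon-nitrogen double bond becomes a single bond; the members of its class, steps that start from one molecule, drawn from a public data set and recomputed here, share this pattern. Membership goes by the changing bonds and by which of them share an atom, not by what else the molecule bears; the largest member has 10 non-hydrogen atoms. The reactant is an open chain with no ring and seven non-hydrogen atoms. At one end, a methylene carbon is doubly bonded to C1, and C1 is doubly bonded to N3, which gives C1 two double bonds and no hydrogen. N3 also bears no hydrogen and is joined by a single bond to C9. C9 bears a methyl group and is doubly bonded to C6, and C6 bears one hydrogen and an amino group, whose nitrogen ends the chain. In the step, C6-C1 forms between the two ends of the stretch C1, N3, C9, C6. C9-C6 drops to a single bond, C9-N3 rises to a double bond, and N3-C1 drops to a single bond. The product has a four-membered ring of C1, N3, C9 and C6, with one nitrogen in it. In that ring C1 now bears the methylene group through an exocyclic double bond, and C6 is a saturated carbon bearing hydrogen and the amino group. The geometries come from B3LYP-D3(BJ)/def2-SVP; the barriers, electronic energies in the gas phase, count from the minimum at the reactant end of the path. This step's barrier is 31.1 kcal/mol at B3LYP-D3(BJ)/def2-SVP and 28.6 kcal/mol at ωB97M-V/def2-TZVP: it moves by -2.5 kcal/mol. The 289 steps of its class computed alike show -0.8 kcal/mol in the median for that change, eight of ten between -3.4 kcal/mol and +0.7 kcal/mol: this step lies inside that span. The class's median move, -0.8 kcal/mol, is smaller than the allowance, so it is the allowance that counts; the barrier at ωB97M-V/def2-TZVP of a next step computed alike is estimated by its barrier at B3LYP-D3(BJ)/def2-SVP with the class's median added, give or take 2.6 kcal/mol: it held in eight of ten or more of these steps. This step's own barriers, 31.1 kcal/mol at B3LYP-D3(BJ)/def2-SVP and 28.6 kcal/mol at ωB97M-V/def2-TZVP, differ by 2.5 kcal/mol; with the median added the sum reads 30.3 kcal/mol and misses by 1.7 kcal/mol: within the allowance. The 289 steps counted include this step.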